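`[C:5]([N:6]1[CH2:7]CN(c2nc3ccccc3c(N3CCCC3)n2)C[CH2:3]1)([c:4]1[cH:2]cco1)=[O:1]`

The bond that turns is C5-N6, the link between a carbonyl carbon and a ring nitrogen. Here is the whole molecule: `[C:5]([N:6]1[CH2:7]CN(c2nc3ccccc3c(N3CCCC3)n2)C[CH2:3]1)([c:4]1[cH:2]cco1)=[O:1]`. The step is a rotation about the carbon-nitrogen bond of a tertiary amide. I look at what hangs on each end of that bond. C5 carries O1 and C4. C4 belongs to a furan ring, where it sits beside the ring oxygen and has C2 as its carbon neighbour. N6 carries C3 and C7, and both belong to a piperazine ring. Across that ring, the other nitrogen joins a quinazoline, which also bears a pyrrolidine. A neural network potential named OrbMol v2 gave geometries and energies. The drawing gives me bonds and leaves the angles open. The furan has its own axis, C5-C4, with the ring oxygen and C2 on either side of it. I have questions. What happens to the length of C5-N6 on the way over? Does N6 keep its shape? Does the furan stay put? How tall is the barrier, and do the two ends sit level?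

I follow the labels first. C3 and C7 trade places: C3 is on the side of O1 at the start, C7 at the end. The dihedral angle O1-C5-N6-C3 runs from about 0° at the start to -64° at the saddle and to about -150° at the end. The torsion angle O1-C5-N6-C7 reads 64° at the saddle point, against about 150° at the start and about 0° at the end. At the transition state C3 and C7 straddle the carbonyl plane and lean toward O1. Now I read the turning bond itself. At the start C5-N6 is 1.37 Å, at the saddle point 1.43 Å, at the end 1.37 Å. I move to the nitrogen end. The total of the bond angles around N6 is 355° at the start, about 335° at the saddle and 353° at the end. Then I check the carbonyl's other neighbour. C5-C4 turns as well on the way. The departure from flat about C5-C4 is about 40° at the start, about 0° at the saddle and about 45° at the end. C5-C4 reads 1.46 Å at the transition state, against 1.49 Å at the start and 1.49 Å at the end.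

Now I want the energies. Gas-phase electronic energy is meant, measured from the first minimum. The motion carries a barrier of 12.1 kcal/mol. The path started from a single initial conformer. End minus start comes to 0.4 kcal/mol, and the two count as level. C3 and C7 are alike in the drawing, so any gap between the ends comes from the shape of the rest. I note where the numbers come from. OrbMol v2 imitates ωB97M-V in def2-TZVPD. My final note concerns the route. Just one of the two ways over the top was calculated.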